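`O=[S@@:1](C(F)(F)F)[O:9][CH2:8][CH:6]=[CH2:2]`

The sulfur atom S1 carries a trifluoromethyl group and a doubly bonded oxygen, and its third bond runs to O9, the oxygen of an allyl group, in the reaction `O=[S@@:1](C(F)(F)F)[O:9][CH2:8][CH:6]=[CH2:2]>>O=[S:1](C(F)(F)F)([CH2:2][CH:6]=[CH2:8])=[O:9]`. As drawn, from left to right, this step is a [2,3] rearrangement of an allyl sulfinate to an allyl sulfone. In the reactant, S1 is drawn as a stereocentre. O9 links S1 to the methylene carbon C8, which is attached to the methine carbon C6, and C6 is double-bonded to the terminal methylene carbon C2. The two reacting ends of the chain, C2 and C8, each bear two hydrogens. The new bond C2-S1 forms at the alkene terminus, and C8-O9 breaks. At the saddle point, the reacting atoms S1, O9, C8, C6 and C2 form a ring of five atoms. In the product, O9-S1 has become a double bond, so S1 bears two doubly bonded oxygens and is attached to the allyl chain through C2. C2-C6 is now a single bond, and the new alkene is C6-C8, with C8 as its terminal methylene carbon.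

Electronic energies in the gas phase, barriers from the reactant at its lowest located minimum; both levels on geometries from B3LYP-D3(BJ)/def2-SVP. -1.0 kcal/mol: by so much this step's barrier moves from B3LYP/def2-SVP, 36.8 kcal/mol, to B3LYP-D3(BJ)/def2-SVP, 35.8 kcal/mol. In its class the 98 steps computed alike have a median move of -1.2 kcal/mol; the middle eight tenths reach from -2.2 kcal/mol to +0.3 kcal/mol: this step lies inside that span. The steps scatter around the class's median move, -1.2 kcal/mol, by more than its size, so mind the allowance first; the B3LYP-D3(BJ)/def2-SVP barrier of a next step computed alike is estimated from its B3LYP/def2-SVP barrier by adding the class's median, and 1.5 kcal/mol is the allowance: eight of ten or more of the counted steps lay inside. The bare distance between this step's two barriers is 1.0 kcal/mol; the sum with the median, 35.6 kcal/mol, is 0.2 kcal/mol off, within the allowance. The 98 steps counted include this step.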